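The first thought on seeing `O=[S:8]1(=O)[CH2:7][C:2](Cl)=[C:3](C(F)F)[CH2:9]1>>O=[S:8]=O.FC(F)[C:3]([C:2](Cl)=[CH2:7])=[CH2:9]` would be that the two carbon-sulfur bonds should break in one event. As drawn, from left to right, this step is a cheletropic loss of sulfur dioxide from a 3-sulfolene to a diene. The ring has five atoms: S8, C7, C2, C3 and C9. Sulfur bears two oxygens and is bonded to the methylene ends C7 and C9. Chlorine sits on C2 and the difluoromethyl group on C3, and C2 and C3 share the double bond of the ring. On the product side, sulfur dioxide stands apart from a diene. Two bonds break, C7-S8 and C9-S8. C7-C2 and C3-C9 rise to double bonds, and C2-C3 drops to a single bond.

The forecaster reasoned that two sigma bonds to sulfur would have to stretch past their equilibrium lengths before the developing pi system could compensate. The forecaster assumed that no substituent on C7 or C9 would strongly stabilise the breaking ends. The forecaster expected the step to need a thermal push, and it judged the height of the barrier on these two points. The two central substituents were thought to matter for the lengths. The forecaster thought that the chlorine lone pairs should donate into the developing pi system at C2. That donation should let C7-S8 run a little ahead of C9-S8. The forecaster reasoned that the difluoromethyl group would leave the C9 side slightly more reluctant. C7-S8 was therefore expected to be the longer of the two bonds at the transition state. The forecaster concluded that the transition state should be central, since the diene pi system would be only partly formed while neither bond to sulfur would be close to broken.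

Now the computed path. The level is ωB97X-D/def2-TZVP//B3LYP-D3(BJ)/def2-SVP in the gas phase and the energies are given in electronic energy with zero-point energy, unless something else is named; a barrier is counted from the minimum at the reactant end of the path. The saddle point on this path has a single imaginary frequency of 307i cm-1, and the path has a single stage. The calculation gives a barrier of 34.1 kcal/mol in electronic energy with zero-point energy above the minimum at the reactant end of the path at ωB97X-D/def2-TZVP//B3LYP-D3(BJ)/def2-SVP in the gas phase. The blind forecast of 34.0 kcal/mol for the barrier in electronic energy with zero-point energy above the minimum at the reactant end of the path at ωB97X-D/def2-TZVP//B3LYP-D3(BJ)/def2-SVP in the gas phase came out 0.1 kcal/mol too low, which counts as a hit. Next comes a reaction energy in electronic energy with zero-point energy between the minima at the two ends of the path at ωB97X-D/def2-TZVP//B3LYP-D3(BJ)/def2-SVP in the gas phase that comes to 14.0 kcal/mol.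

The geometry can be taken one bond at a time. The ring starts with C7-S8 at 1.85 Å at the reactant end of the path, and the saddle point has C7-S8 at 2.22 Å at the transition state. The forecast of 2.45 Å for C7-S8 came out 0.23 Å too long. On the other side of sulfur, the ring starts with C9-S8 at 1.84 Å at the reactant end of the path, and the saddle point has C9-S8 at 2.41 Å at the transition state. The forecast of 2.35 Å for C9-S8 came out 0.06 Å too short, which counts as a hit. The forecast that C7-S8 would run ahead and be the longer bond at the transition state does not hold: C9-S8 is the longer of the two.

The electrons come next. By bond order is meant the Wiberg bond order in the IAO basis, by charge the IAO charge, at B3LYP-D3(BJ)/def2-SVP. Sulfur holds 1.93 e on S8 at the reactant end of the path and then 1.53 e on S8 at the transition state. The methylene end on one side holds -0.45 e on C7 at the reactant end of the path and then -0.36 e on C7 at the transition state. The opposite end holds -0.44 e on C9 at the reactant end of the path and then -0.30 e on C9 at the transition state. For the bonds to sulfur, the optimised structure has a bond order of 0.39 for C7-S8 and a bond order of 0.30 for C9-S8. The carbon chain of the coming diene has a bond order of 1.34 for C7-C2, a bond order of 1.41 for C3-C9 and a bond order of 1.40 for C2-C3. C7-S8 has covered 48% of the way to its product bond order, and C9-S8 has covered 60% of the way to its product bond order. On average the two breaking bonds stand at 54% of their change in bond order. The blind forecast that the transition state would be central holds: this is a central transition state.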